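Here is the step as drawn, and I want you to keep your eye on the labels: `c1(nnc(o1)CNC(=O)[C@H](NC(=O)c1ccc(cc1)-[c:6]1[n:3][n:2][c:10](C)[n:7][n:1]1)C)-c1ccc(C)cc1.[CH:11]1=[CH:8]CC1>>c1cc(C)ccc1-c1nnc(CNC(=O)[C@@H](C)NC(=O)c2ccc(cc2)[C@:6]23[N:3]=[N:2][C@@:10]([C@@H:11]4CC[C@@H:8]42)(C)[N:7]=[N:1]3)o1`. Look at what sits on the reacting atoms. In the substrate, C6 carries a benzene ring, and that ring bears an amide group at its para position. C10 carries a methyl group. Each of these two carbons stands between two ring nitrogens: C6 between N1 and N3, C10 between N2 and N7. The cyclobutene is a four-membered ring. Its alkene carbons, C8 and C11, each carry one hydrogen and a methylene group.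

What has to change? Two bonds form, C6-C8 and C10-C11. In the product, C8-C11 falls to a single bond. C6-N3, C6-N1, N2-C10 and C10-N7 drop to single bonds as well, while N3-N2 and N7-N1 each rise to a double bond. The drawing shows a cycloaddition of an alkene to a tetrazine, as far as the bicycle that still holds nitrogen. The energies and structures were computed with the neural network potential OrbMol v2. The potential mimics ωB97M-V/def2-TZVPD. Geometries and energies both carry a correction from a small network taught on similar steps at the potential's target DFT level.

Now you have some open questions. Which of the new bonds is the shorter at the saddle point? C6-C8 at the saddle, 2.19 Å, is longer than C10-C11, 2.10 Å. The product has C6-C8 measuring 1.55 Å at the path's product end and a C10-C11 distance of 1.54 Å at the path's end.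

Next come the bond orders, and bond orders (Wiberg) and charges come from GFN2-xTB. The transition state has a bond order of 0.27 for C6-C8 in the transition structure and a bond order of 0.32 for C10-C11. The alkene link of the cyclobutene shows a bond order of 1.52 for C8-C11. Around C6, the substrate's ring has a bond order of 1.24 for C6-N3 and a bond order of 1.23 for C6-N1. Its two nitrogen-nitrogen links show a bond order of 1.53 for N3-N2 and a bond order of 1.55 for N7-N1.

Which partner gives electrons? The cyclobutene has given up electron density at the saddle point, and the substrate has taken up electron density at the transition state.

How high is the barrier, then? Counting starts at the separated molecules, in gas-phase electronic energy. The calculation gives this step a barrier of 6.5 kcal/mol. And where does the step end? You arrive at a -31.2 kcal/mol reaction energy between the separate, relaxed molecules of both sides. A single initial conformer stands behind the barrier.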